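`C[CH:8]=[N+:5]=[N-:1].COC[C:9]#[CH:3]`

The bonds of this step change within a ring of five atoms at the saddle point, C8, N5, N1, C9 and C3, drawn from the two molecules of `C[CH:8]=[N+:5]=[N-:1].COC[C:9]#[CH:3]>>COC[C:9]1=[CH:3][C@H:8](C)[N:5]=[N:1]1`. The step drawn here, read from left to right, is a 1,3-dipolar cycloaddition of a diazo compound to an alkyne. In the diazo compound `C[CH:8]=[N+:5]=[N-:1]`, C8 bears a methyl group and a hydrogen, N5 stands in the middle of the chain and N1 stands at its end. In the alkyne `[CH:3]#[C:9]COC`, C3 bears a hydrogen and C9 bears the methoxymethyl group. Two bonds form, C8-C3 and N1-C9. C8-N5 drops to a single bond, and the triple bond C3-C9 becomes a double bond. The drawn product `COC[C:9]1=[CH:3][C@H:8](C)[N:5]=[N:1]1` holds a ring of five atoms, with two nitrogens joined by a double bond and with C8 now carrying four single bonds.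

The saddle point and the minima on both sides were optimised at B3LYP-D3(BJ)/def2-SVP, and every other level named below is a single point on those geometries. How high does the saddle point stand above the separated molecules? How far does that number differ from one level to another? Here the level is B3LYP-D3(BJ)/def2-SVP in the gas phase, energies are told in electronic energy and a barrier is measured from the separated molecules, save where something else is named. The first single-point level differs from the geometry's own in functional and in basis set: going from B3LYP-D3(BJ)/def2-SVP to M06-2X/6-31G(d)//B3LYP-D3(BJ)/def2-SVP, in electronic energy in the gas phase, raises the barrier, counted from the separated molecules, by 1.5 kcal/mol. The second differs from it in both as well: going from B3LYP-D3(BJ)/def2-SVP to ωB97M-V/def2-TZVP//B3LYP-D3(BJ)/def2-SVP, in electronic energy in the gas phase, raises the barrier, counted from the separated molecules, by 3.2 kcal/mol. The third keeps the basis set of the second and changes the functional: going from B3LYP-D3(BJ)/def2-SVP to ωB97X-D/def2-TZVP//B3LYP-D3(BJ)/def2-SVP, in electronic energy in the gas phase, raises the barrier, counted from the separated molecules, by 5.1 kcal/mol. What, then, is the height of the saddle point at each level? On the geometries optimised at B3LYP-D3(BJ)/def2-SVP, the saddle point's and those of the minima on both sides, the barrier in electronic energy above the separated molecules in the gas phase comes to 9.1 kcal/mol at B3LYP-D3(BJ)/def2-SVP, 10.6 kcal/mol at M06-2X/6-31G(d), 12.3 kcal/mol at ωB97M-V/def2-TZVP and 14.2 kcal/mol at ωB97X-D/def2-TZVP.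

The other end of the path is the product, and the open question there is how its energy stands against that of the two starting molecules. The calculation assigns the step a -57.9 kcal/mol reaction energy between the separate, relaxed molecules of the two sides, in electronic energy at B3LYP-D3(BJ)/def2-SVP in the gas phase. Next comes a -63.3 kcal/mol reaction energy between the separate, relaxed molecules of the two sides, in electronic energy at M06-2X/6-31G(d)//B3LYP-D3(BJ)/def2-SVP in the gas phase. Then comes a -60.7 kcal/mol reaction energy between the separate, relaxed molecules of the two sides, in electronic energy at ωB97M-V/def2-TZVP//B3LYP-D3(BJ)/def2-SVP in the gas phase. The series closes with a -59.2 kcal/mol reaction energy between the separate, relaxed molecules of the two sides, in electronic energy at ωB97X-D/def2-TZVP//B3LYP-D3(BJ)/def2-SVP in the gas phase.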